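Two bonds have to be made in `C/[CH:1]=[CH:6]/[CH:4]=[CH:3]/Cl.CC(C)OC[CH:7]=[O:8]>>CC(C)OC[C@H:7]1[C@H:1](C)[CH:6]=[CH:4][C@H:3](Cl)[O:8]1`: C1-C7 and C3-O8. The step drawn here, read from left to right, is a hetero-Diels-Alder reaction of a diene with a heterodienophile. On the way, C7-O8 drops to a single bond. Along the chain, C1-C6 drops to a single bond, C4-C3 drops to a single bond, and C6-C4 rises to a double bond. The product `CC(C)OC[C@@H:7]1[O:8][C@@H:3](Cl)[CH:4]=[CH:6][C@H:1]1C` is a six-membered ring of five carbons and one oxygen, with the methyl group on C1, the chlorine on C3 and the isopropoxymethyl group on C7. In the transition state the reacting atoms form a ring of six atoms, and its shape is exo.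

A synthetic chemist wants one number for this step: how high is the barrier? Two questions come straight behind that one. From which starting point is the number counted, and how far does it move when the method changes?

Before any energy, the ground rules: unless the sentence names something else, read every energy as electronic energy at ωB97M-V/def2-TZVP on geometries from B3LYP-D3(BJ)/def2-SVP in the gas phase and every barrier as measured from the separated molecules. For this saddle point the calculation gives a barrier of 26.9 kcal/mol in electronic energy above the separated molecules at ωB97M-V/def2-TZVP//B3LYP-D3(BJ)/def2-SVP in the gas phase.

Two molecules about to react also sit together at the reactant end of the path as a complex, and that minimum is a second starting point. From that complex, the same saddle point carries a barrier of 28.8 kcal/mol in electronic energy above the complex of the two partners at ωB97M-V/def2-TZVP//B3LYP-D3(BJ)/def2-SVP in the gas phase. Counted from the complex of the two partners the barrier in electronic energy at B3LYP-D3(BJ)/def2-SVP in the gas phase is 4.5 kcal/mol higher than counted from the separated molecules. The depth of the complex is no sharp number here: in a double-zeta basis close partners borrow each other's basis functions, and that lowers both the complex and the transition state by a few kcal/mol against the separated molecules.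

Now leave the structures alone and change only the method. Keeping the structures of the saddle point and of the minima on both sides as B3LYP-D3(BJ)/def2-SVP gave them, the barrier in electronic energy above the separated molecules in the gas phase is 20.9 kcal/mol at B3LYP-D3(BJ)/def2-SVP, 30.2 kcal/mol at B3LYP/6-31G(d), 20.8 kcal/mol at B3LYP-D3(BJ)/6-31G(d), 19.3 kcal/mol at PBE0-D3(BJ)/def2-SVP and 26.9 kcal/mol at ωB97M-V/def2-TZVP. Each value can be read against the one from the method that built the geometries. Taking them one at a time, in electronic energy in the gas phase, the change from B3LYP-D3(BJ)/def2-SVP to B3LYP/6-31G(d)//B3LYP-D3(BJ)/def2-SVP raises the barrier, counted from the separated molecules, by 9.3 kcal/mol. Next in line, in electronic energy in the gas phase, the change from B3LYP-D3(BJ)/def2-SVP to B3LYP-D3(BJ)/6-31G(d)//B3LYP-D3(BJ)/def2-SVP moves the barrier, counted from the separated molecules, by 0.1 kcal/mol: the two values count as about the same. Then, in electronic energy in the gas phase, the change from B3LYP-D3(BJ)/def2-SVP to PBE0-D3(BJ)/def2-SVP//B3LYP-D3(BJ)/def2-SVP lowers the barrier, counted from the separated molecules, by 1.6 kcal/mol.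

Where does the step lead once the ring is closed? The ring closure brings a reaction energy of -27.4 kcal/mol in electronic energy between the minima at the two ends of the path at B3LYP-D3(BJ)/def2-SVP in the gas phase. The step ends with a reaction energy of -29.8 kcal/mol in electronic energy between the minima at the two ends of the path at ωB97M-V/def2-TZVP//B3LYP-D3(BJ)/def2-SVP in the gas phase.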